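`C#C[C:6](=C)[N:7]=C.O=[C:8]=[NH:5]`

The forecaster could see the structures, the bonds that change, the level, the medium and what was asked. Every number of the calculation stayed hidden from it.

What do the drawn structures say? In the product, C8 stands between N5 and N7, and C6 carries N5 where it carried N7 in the reactant. C8-N7 and N5-C6 form, C6-N7 breaks, and N5-C8 drops to a single bond. All of this happens in the same step, and the reacting atoms form a ring of four atoms at the transition state. Partner A is `[NH:5]=[C:8]=O`, which bears N5 and C8, and partner B is `C#C[C:6](=C)[N:7]=C`, which bears C6 and N7.

How should the two new bonds compare? The forecaster reasoned that N7 would be a decent nucleophile toward the electrophilic carbon C8. It expected C8-N7 to be largely made at the transition state. C6 was thought to be an unattractive electrophile. The forecaster reasoned that the attack of N5 on C6 would have to be coupled to the rupture of C6-N7. N5-C6 should therefore lag behind C8-N7, and C6-N7 should be stretched yet still present.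

Where on the path should the saddle point stand? The forecaster reasoned that one bond would be well advanced and that the other would be only partly formed. It concluded that the transition state would stand in the middle of the path.

What should the step cost? The forecaster reasoned that a four-center exchange of this kind would get no help from orbital symmetry. It thought that a pseudopericyclic course would lower the cost. It judged that the price would be set by breaking a carbon-nitrogen single bond in a four-center geometry.

What does the optimised saddle point look like? It has a single imaginary frequency of 640i cm-1, and the path runs in one stage.

The new bond C8-N7 is the place to begin. The calculation finds a C8-N7 distance of 1.42 Å at the product end of the path and a C8-N7 distance of 1.49 Å at the transition state. The forecast of 1.60 Å for C8-N7 came out 0.11 Å too long, which counts as a hit.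

The other new bond is N5-C6. Its two computed values are an N5-C6 distance of 1.41 Å at the product end of the path and an N5-C6 distance of 1.79 Å at the transition state. The forecast of 2.05 Å for N5-C6 came out 0.26 Å too long.

C6-N7 breaks in this step. It starts from a C6-N7 distance of 1.41 Å at the reactant end of the path and stands at a C6-N7 distance of 1.67 Å at the transition state.

How far has each bond come? Charges are IAO charges and bond orders are Wiberg bond orders in the IAO basis, at B3LYP-D3(BJ)/def2-SVP. The saddle point carries C8-N7 with a bond order of 0.84 at the transition state, N5-C6 with a bond order of 0.53 and C6-N7 with a bond order of 0.64. Beside these stands N5-C8 with a bond order of 1.36. C8-N7 has made 82% of its change in bond order, while N5-C6 has made 51% of its change in bond order. C6-N7 has made 40% of its change in bond order. On average the three forming and breaking bonds stand at 58% of their change in bond order. The blind forecast that the transition state would be central holds: the transition state is central. At the transition state, N5-C6 is less advanced than C8-N7, and C8-N7 is further along than C6-N7 at the transition state.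

Where does the charge go? Partner A has taken up 0.17 e of charge at the transition state, and partner B has given up 0.17 e of charge at the transition state. The atom N7 carries -0.23 e on N7 at the reactant end of the path and -0.07 e on N7 at the transition state. The atom C8 carries 0.52 e on C8 at the reactant end of the path and 0.47 e on C8 at the transition state.

The frontier orbitals of the partners come next. Between them lie a gap of 6.7 eV from the HOMO of partner B to the LUMO of partner A at B3LYP-D3(BJ)/def2-SVP and a gap of 6.9 eV from the HOMO of partner A to the LUMO of partner B at B3LYP-D3(BJ)/def2-SVP.

What remains is the energy. The level is ωB97M-V/def2-TZVP//B3LYP-D3(BJ)/def2-SVP in the gas phase and the energies are given in electronic energy, unless something else is named; a barrier is counted from the complex of the two partners. The step as a whole comes to a reaction energy of -7.2 kcal/mol in electronic energy between the minima at the two ends of the path at ωB97M-V/def2-TZVP//B3LYP-D3(BJ)/def2-SVP in the gas phase.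

The cost of bending the two partners comes into view at the double-zeta level: the electronic distortion energy of partner B at B3LYP-D3(BJ)/def2-SVP in the gas phase, 48.8 kcal/mol, is larger than that of partner A, 47.0 kcal/mol. The 47.0 kcal/mol of electronic energy to distort partner A, the 48.8 kcal/mol of electronic energy to distort partner B and the electronic interaction energy of -48.7 kcal/mol between them add up to the barrier of 47.1 kcal/mol in electronic energy above the separated molecules at B3LYP-D3(BJ)/def2-SVP in the gas phase. Beside it stands a barrier in electronic energy above the complex of the two partners at B3LYP-D3(BJ)/def2-SVP in the gas phase that comes to 53.0 kcal/mol. One caution: in a basis of this size each partner borrows the other's basis functions once the two are close, which lowers the complex and the transition state by a few kcal/mol against the separated molecules (basis-set superposition).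

How high is the pass itself? Next comes a barrier in electronic energy above the complex of the two partners at M06-2X/def2-TZVP//B3LYP-D3(BJ)/def2-SVP in the gas phase that comes to 56.6 kcal/mol. Last comes a barrier in electronic energy above the complex of the two partners at ωB97M-V/def2-TZVP//B3LYP-D3(BJ)/def2-SVP in the gas phase that comes to 55.3 kcal/mol. The blind forecast of 35.0 kcal/mol for the barrier in electronic energy above the complex of the two partners at ωB97M-V/def2-TZVP//B3LYP-D3(BJ)/def2-SVP in the gas phase came out 20.3 kcal/mol too low.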